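I start where the forecaster started. It could see the structures, the bonds that change, the level and the medium. It could see no number of the calculation. So I begin with the drawing too.

The step as drawn is `O=C1CCC[CH:9]=[C:8]1Cl.FC(F)(F)[C:1](=[O:10])[O:3][OH:4]>>O=C1CCC[C@@H:9]2[C@@:8]1(Cl)[O:4]2.FC(F)(F)[C:1]([OH:10])=[O:3]`. As drawn, from left to right, this step is an epoxidation of an alkene by a peracid (the Prilezhaev reaction). Partner A is `O=C1CCC[CH:9]=[C:8]1Cl`, which bears C8 and C9, and partner B is `[O:10]=[C:1]([O:3][OH:4])C(F)(F)F`, which bears C1, O3, O4, H4 and O10.

I read the structures first. Partner A is a six-membered ring with a ketone and a chlorine. C8 carries the chlorine and is joined to the ring carbonyl carbon. C9 carries a hydrogen. The double bond lies between those two carbons. Partner B has a trifluoromethyl group on C1, and C1 carries O10 and O3. O3 is joined to O4, and O4 carries H4.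

Now the product side. The ring product carries a new three-membered ring with one oxygen. That oxygen is O4. So C9-O4 forms and C8-O4 forms. O4-O3 breaks. O4-H4 breaks and H4-O10 forms. C9-C8 drops to a single bond. O3-C1 rises to a double bond. C1-O10 drops to a single bond. Partner B ends as the carboxylic acid.

Next, the forecast. The forecaster reasoned that the ring carbonyl and the chlorine would make the alkene a poor nucleophile. It reasoned that both effects would raise the barrier. The forecaster argued that the trifluoromethyl group would make O4 strongly electrophilic. It expected that group to lower the barrier. The forecaster concluded with one value for the barrier after balancing these effects.

The forecaster expected C9-O4 to be long at the transition state. It expected O4-O3 to be appreciably stretched and unbroken. It concluded that an electron-poor alkene facing a strong electrophile would give a central transition state.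

Now I turn to the calculation, and to the height of the step. Unless the sentence names something else, read every energy as enthalpy at ωB97M-V/def2-TZVP on geometries from B3LYP-D3(BJ)/def2-SVP in the gas phase and every barrier as measured from the complex of the two partners. I note one raw figure to begin with: a barrier of 8.1 kcal/mol at B3LYP-D3(BJ)/def2-SVP in the gas phase, in electronic energy, above the separated molecules. The figure I came for is a barrier of 27.2 kcal/mol at ωB97M-V/def2-TZVP//B3LYP-D3(BJ)/def2-SVP in the gas phase, in enthalpy, above the complex of the two partners. The blind forecast of 20.0 kcal/mol for the barrier in enthalpy above the complex of the two partners at ωB97M-V/def2-TZVP//B3LYP-D3(BJ)/def2-SVP in the gas phase proved 7.2 kcal/mol too low.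

The other end of the step comes with a -53.1 kcal/mol reaction energy at ωB97M-V/def2-TZVP//B3LYP-D3(BJ)/def2-SVP in the gas phase, in enthalpy, between the minima at the two ends of the path.

I split the saddle point into its two partners. The electronic distortion energy of partner B at B3LYP-D3(BJ)/def2-SVP in the gas phase, 24.5 kcal/mol, is larger than that of partner A, 2.6 kcal/mol. The same split has an electronic interaction energy of -18.9 kcal/mol between the two distorted partners at the transition state at B3LYP-D3(BJ)/def2-SVP in the gas phase.

I commit to the geometry now. The saddle point has a single imaginary frequency of 419i cm-1.

I take the forming bond on C9. The optimised structure has a C9-O4 distance of 1.96 Å at the transition state. The forecast of 2.02 Å for C9-O4 proved 0.06 Å too long, which counts as a hit.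

I move to the peroxide bond. It begins with an O4-O3 distance of 1.43 Å at the reactant end of the path. The saddle point then has an O4-O3 distance of 1.82 Å at the transition state. The forecast of 1.88 Å for O4-O3 proved 0.06 Å too long, which counts as a hit.

Now electrons and bond orders. Charges are IAO charges and bond orders are Wiberg bond orders in the IAO basis, at B3LYP-D3(BJ)/def2-SVP. Charge moves between the partners: partner A has given up 0.32 e of charge at the transition state, and partner B has taken up 0.32 e of charge at the transition state. At O3 I compare O3 with a charge of -0.15 e at the reactant end of the path and O3 with a charge of -0.31 e at the transition state.

How far have the bonds come? I go through them one at a time. C9-O4 has covered 40% of the way to its product bond order. C8-O4 has covered 22% of the way to its product bond order. O4-O3 has covered 48% of the way to its product bond order. The hydrogen is next. O4-H4 has covered 7% of the way to its product bond order. Along the path H4-O10 and O4-H4 change together. Along the path the bonds change in one stage. On average the several forming and breaking bonds stand at 25% of their change in bond order at the transition state. The blind forecast that the transition state would be central does not hold: the transition state is early.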